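Study notes on one cycloaddition, forecast first. The forecaster saw the structures, the list of bonds that change, the level, the medium and what was being asked. It saw no calculated energy, length, bond order or orbital energy, so everything it said came from reading the drawings.

Two molecules go in. Partner A is `Cl[C:9]#[N+:6][N-:3]c1ccccc1`, which bears N3, N6 and C9, and partner B is `[CH2:1]=[CH:8]C(=O)C(F)(F)F`, which bears C1 and C8. C9 carries the chlorine and N3 carries the phenyl ring. C8 carries the trifluoromethyl ketone group, and C1 is the methylene end of the alkene. Two bonds form, C9-C1 and N3-C8, while C1-C8 drops to a single bond and C9-N6 drops from a triple to a double bond. The drawn product holds a five-membered ring with two adjacent nitrogens.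

The forecaster reasoned that C9 would be the electrophilic end of partner A and that N3 would be the nucleophilic end. It pictured partner B as strongly electron-poor. The forecaster expected C9-C1 to be the shorter forming bond at the transition state because it would join the two atoms with the largest frontier coefficients. The forecaster expected N3-C8 to stay noticeably longer. The forecaster argued that a reactive, electron-rich partner A meeting so electron-poor a partner B should react readily. It expected the entropic cost of uniting two molecules to add to the climb. The forecaster concluded that the forming bonds would still be well stretched at the transition state, and that the ring would be far from closed. Such a structure should sit early on the path.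

Now the calculation, one item at a time, geometry first. The saddle point has a single imaginary frequency of 107i cm-1. As for the motion along that mode, C9-C1 makes up 81% of the stretching of the two forming bonds in the imaginary mode, and N3-C8 makes up 19% of the stretching of the two forming bonds in the imaginary mode.

Start with the carbon-carbon contact. The optimised structure has C9-C1 at 2.46 Å at the transition state. The forecast of 2.20 Å for C9-C1 is 0.26 Å shorter than the calculated value.

The carbon-nitrogen contact comes next, with N3-C8 at 2.74 Å. The forecast of 2.60 Å for N3-C8 is 0.14 Å shorter than the calculated value and counts as a hit.

For scale, the finished ring has C9-C1 at 1.51 Å at the product end of the path and N3-C8 at 1.47 Å.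

Then the electron count at the saddle point. The charges are IAO charges and the bond orders are of Wiberg's kind, in the IAO basis, at B3LYP-D3(BJ)/def2-SVP. The two forming bonds stand at a bond order of 0.17 for C9-C1 at the transition state and a bond order of 0.07 for N3-C8. The bonds present from the start show a bond order of 1.71 for C1-C8 and a bond order of 1.49 for N6-N3. C9-C1 has made 13% of its change in bond order, and N3-C8 has made 6% of its change in bond order. The two forming bonds have made 9% of their change in bond order on average. The blind forecast that the transition state would be early holds: this is an early transition state.

On to the frontier orbitals of the separate partners. Partner A has the HOMO of partner A at -6.1 eV at B3LYP-D3(BJ)/def2-SVP and the LUMO of partner A at -2.4 eV at B3LYP-D3(BJ)/def2-SVP. Partner B has the HOMO of partner B at -7.9 eV at B3LYP-D3(BJ)/def2-SVP and the LUMO of partner B at -2.6 eV at B3LYP-D3(BJ)/def2-SVP. Pairing them across the two molecules, the gap from the HOMO of partner A to the LUMO of partner B at B3LYP-D3(BJ)/def2-SVP, 3.5 eV, is smaller than the gap from the HOMO of partner B to the LUMO of partner A at B3LYP-D3(BJ)/def2-SVP, 5.5 eV.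

Energies come last in these notes: energies are given in free energy (low modes after Grimme, 1 M) at ωB97M-V/def2-TZVP//B3LYP-D3(BJ)/def2-SVP in the gas phase, unless something else is named, and a barrier is counted from the separated molecules. Taken from end to end, the step has a reaction energy in free energy (low modes after Grimme, 1 M) between the separate, relaxed molecules of the two sides at ωB97M-V/def2-TZVP//B3LYP-D3(BJ)/def2-SVP in the gas phase that comes to -55.1 kcal/mol. For the climb itself the calculation gives a barrier in free energy (low modes after Grimme, 1 M) above the separated molecules at ωB97M-V/def2-TZVP//B3LYP-D3(BJ)/def2-SVP in the gas phase that comes to 9.7 kcal/mol. The blind forecast of 13.5 kcal/mol for the barrier in free energy (low modes after Grimme, 1 M) above the separated molecules at ωB97M-V/def2-TZVP//B3LYP-D3(BJ)/def2-SVP in the gas phase lies 3.8 kcal/mol over the calculated value.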